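`C=C[C:9]#[N+:2][O-:3].COC(=O)[C:4]1=[CH:5]CCC1=O`

Two bonds have to be made: C9-C5 forms and O3-C4 forms. Nothing on the drawing breaks outright; C9-N2 drops to a double bond and C5-C4 drops to a single bond. The reaction as drawn is `C=C[C:9]#[N+:2][O-:3].COC(=O)[C:4]1=[CH:5]CCC1=O>>C=C[C:9]1=[N:2][O:3][C@@:4]2(C(=O)OC)C(=O)CC[C@@H:5]12`.

The smaller molecule is `C=C[C:9]#[N+:2][O-:3]`. Its heavy-atom chain runs from a vinyl group to C9, then to N2, then to O3. C9 is triple-bonded to N2, N2 carries the positive charge and O3 carries the negative charge. C9 has no hydrogen, and the vinyl group is its one other neighbour.

The other molecule is `COC(=O)[C:4]1=[CH:5]CCC1=O`, a five-membered ring ketone with a carbon-carbon double bond in the ring, between C4 and C5. C4 carries a methyl ester group and is also bonded to the ketone carbon of the ring. C5 carries one hydrogen and is bonded to a methylene group, and a second methylene group links that one to the ketone carbon. The ester and the ketone therefore both sit on the same end of the double bond.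

At the transition state, the reacting atoms C9, N2, O3, C4 and C5 form a ring of five atoms. The product is `C=C[C:9]1=[N:2][O:3][C@@:4]2(C(=O)OC)C(=O)CC[C@@H:5]12`. Its new five-membered ring runs C9, N2, O3, C4, C5 and back to C9, and it shares C4 and C5 with the original carbon ring. The vinyl group stays on C9. The methyl ester stays on C4, which now has four non-hydrogen neighbours: O3, C5, the ester carbon and the ketone carbon. C5 keeps its hydrogen and its methylene neighbour, and the ketone stays in the carbon ring next to C4.

For this reaction's class there is a card, counted over 31 reactions that we computed ourselves; as drawn, each is a 1,3-dipolar cycloaddition of a nitrile oxide to an alkene, and each has a path that joins its two ends; all of them pair a nitrile oxide with a cyclic enone, and have 13 to 17 non-hydrogen atoms in all. A barrier counts from the separated molecules; all energies are electronic, at ωB97M-V/def2-TZVP//B3LYP-D3(BJ)/def2-SVP in the gas phase. On the card the middle eight tenths of the barriers run from 7.8 kcal/mol to 14.8 kcal/mol, around a median of 11.9 kcal/mol. With each member left out in turn, the median of the others misses its barrier by 2.2 kcal/mol on the mean and comes within two kcal/mol for 58% of them. The card's estimate for this reaction, made without it, comes to 11.9 kcal/mol. The calculation gives a barrier of 11.4 kcal/mol. That lies inside the span of the card's middle eight tenths. At 0.5 kcal/mol too high, the estimate's miss is smaller than the card's mean error of 2.2 kcal/mol. At the saddle point, for C9-C5 eight of ten of the card's reactions have 2.10 Å to 2.29 Å, the card estimates 2.20 Å, and the calculation gives 2.10 Å; for O3-C4 eight of ten of the card's reactions have 2.11 Å to 2.58 Å, the card estimates 2.37 Å, and the calculation gives 2.41 Å. By how far its bonds have changed, this is an early transition state.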